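How far along its path does the saddle point of the step `COc1cccc(/[CH:3]=[CH:7]/C(=[OH+])[CH:4]=[CH2:9])c1>>COc1cccc([C@H:3]2[CH2:9][CH+:4]C(O)=[CH:7]2)c1` lie, and where does that place it among the steps of its class?

One bond has to be made, C9-C3, and none has to be broken as drawn. C9-C4 drops to a single bond, and C7-C3 drops to a single bond. As drawn, from left to right, this step is a Nazarov cyclisation.

The reactant is a cation. At its centre stands an unlabelled carbon drawn as a protonated carbonyl group: it has a double bond to an oxygen that carries one hydrogen and the formal positive charge. Two alkene arms leave this carbon. One arm begins at C7 and ends at C3, and its double bond is drawn trans, with the carbonyl carbon on C7 and the aryl group on C3 on opposite sides. The other arm begins at C4 and ends at C9.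

The groups on the reacting atoms can be read off in turn. C3 bears one hydrogen and a benzene ring, and that ring carries a methoxy group meta to the point of attachment. C7 bears one hydrogen and the carbonyl carbon. C4 likewise bears one hydrogen and the carbonyl carbon. C9 is a bare methylene end with two hydrogens and no substituent.

The new bond C9-C3 joins the two outer atoms of the five-carbon chain that runs C3, C7, carbonyl carbon, C4, C9. The product has a five-membered carbocycle made of exactly these five atoms. In it, C3 has four single bonds, to C7, to C9, to the aryl group and to its hydrogen, and it is a stereocentre, drawn as one configuration. C9 is a ring methylene between C3 and C4. The formal positive charge now stands on C4, which keeps its one hydrogen. The oxygen stays on the unlabelled carbon as a hydroxyl group, and that carbon is drawn with a double bond to C7. The benzene ring and its methoxy group are unchanged as drawn, and the product is a cation and an isomer of the reactant.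

At B3LYP-D3(BJ)/def2-SVP in the gas phase: electronic energies, counted from the minimum at the reactant end of the path; a bond's progress is the share made of its change in Wiberg bond order between the path's two ends. 23.8 kcal/mol is the barrier, +13.4 kcal/mol the reaction energy. The saddle point in numbers: C9-C3 1.97 Å (bond order 0.51). The 34 steps of its class, computed alike, have a median of 45% for how far the forming bond has come at the saddle point, and eight of ten lie between 36% and 51%; here it is 51%: this step lies at the upper edge of that span. Up to a reaction energy of -2.8 kcal/mol, their median, these steps make up the half with the lower reaction energies, with saddle points at a median of 38%; the other half at 48%: in this class the bonds have come less far at the saddle points of the steps with the lower reaction energies; this step is of the half with the higher reaction energies. From class to class: of the 87 classes computed alike, the third whose median reaction energies are the most downhill (-107.9 kcal/mol to -31.5 kcal/mol) has its classes' saddle points at a median of 27%, the middle third 39%, the third at the uphill end (-9.5 kcal/mol to +39.7 kcal/mol) 51%; this step's class, at -2.8 kcal/mol, is of the last third; for related steps textbooks know this direction, the more downhill the earlier the saddle point, as the Hammond postulate.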